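At the reactant end of the path stands the open chain `C/[CH:6]=[C:7](\O)[CH:5]=[C:9](N)N`, with every bond still as drawn. Its backbone is a run of four carbon atoms, C6, C7, C5 and C9. C6 carries a methyl group and a hydrogen atom, C7 carries the hydroxyl group, C5 carries a hydrogen atom alone, and C9 carries two amino groups. As drawn, C7-C6 is a double bond, C7-C5 is a single bond, and C9-C5 is a double bond, so the chain is a substituted butadiene. The product is `C[C@@H:6]1[C:9](N)(N)[CH:5]=[C:7]1O`, a ring of four carbon atoms.

A comparison of the two structures gives the list of changes. The two ends of the chain are joined, and C9-C6 forms. Within the chain, C7-C6 drops to a single bond. In the middle of the chain, C7-C5 rises to a double bond. At the amino-bearing end, C9-C5 drops to a single bond. One sigma bond is made and the two double bonds of the chain are exchanged for one double bond in the ring. C9 ends with four single bonds, two of them to nitrogen, and C6 becomes a stereocentre that bears the methyl group. The reacting atoms make up a ring of four atoms at the transition state.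

Four questions remain open. How high is the climb to the ring closure? Where on the path does the transition state lie? Do the four bond changes run in one stage or in several? How far apart are C6 and C9 at each end of the stretch in which the bonds change?

Two conventions are needed for the answers. For the energies, barriers are counted from the minimum at the reactant end of the path; unless something else is named they are given in electronic energy, in the gas phase, at B3LYP-D3(BJ)/def2-SVP. For the bonding, charges are IAO charges and bond orders are Wiberg bond orders in the IAO basis.

The place to look in the molecule is the gap between the two chain ends, and the calculation gives that at 1% of the stretch of the path in which the bonds change the electronic energy at B3LYP-D3(BJ)/def2-SVP in the gas phase is 31.0 kcal/mol above the minimum at the reactant end of the path, with C9-C6 at 2.57 Å (bond order 0.10).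

As for the course of the changes, along the path the bonds change in one stage. For the new bond taken alone, the calculation gives that C9-C6 is half changed at 50% of the stretch of the path in which the bonds change.

The top of the profile is the next thing to locate, and here the transition state comes at 47% of that stretch. By the calculated bond changes, judged by how far the bond changes have come, the transition state is central. For the height of that point the calculation gives a barrier of 43.5 kcal/mol in electronic energy above the minimum at the reactant end of the path at B3LYP-D3(BJ)/def2-SVP in the gas phase. A single-point energy on the same geometries gives a barrier of 43.9 kcal/mol in electronic energy above the minimum at the reactant end of the path at ωB97M-V/def2-TZVP//B3LYP-D3(BJ)/def2-SVP in the gas phase.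

What remains is the same carbon-carbon contact on the product side of the saddle point, where the calculation gives that at 99% of the stretch of the path in which the bonds change the electronic energy at B3LYP-D3(BJ)/def2-SVP in the gas phase is 27.9 kcal/mol above the minimum at the reactant end of the path, with C9-C6 at 1.70 Å (bond order 0.85).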